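In `C[C:1](=[O:6])C(C)C` the carbonyl carbon C1 carries a methyl group on one side and an isopropyl group on the other, and is doubly bonded to O6. Its partner `[BH3-:3][NH3+:7]` is drawn with a formal negative charge on boron B3 and a formal positive charge on nitrogen N7; each of these two atoms bears three hydrogens. One hydrogen on boron, H3, and one on nitrogen, H7, are the atoms that change place. Written out with labels, the step is `[BH3-:3][NH3+:7].CC(C)[C:1](C)=[O:6]>>[BH2:3][NH2:7].CC(C)[C@@H:1](C)[OH:6]`.

The bookkeeping can be read from the drawing. H3-C1 forms while B3-H3 breaks, and H7-O6 forms while H7-N7 breaks. C1-O6 drops to a single bond. The products are the alcohol `CC(C)[C@@H:1](C)[OH:6]`, in which C1 has become a stereocentre, and `BN`, drawn without formal charges.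

The saddle point and the minima on both sides of it were optimised at B3LYP-D3(BJ)/def2-SVP; every other level enters as a single point on those structures. Two questions remain open. How high does the saddle point lie above the two separate reactants? And by how much does that number differ between the levels applied to this one case?

As a convention for what follows, barriers are counted from the separated molecules; unless something else is named they are given in electronic energy, in the gas phase, at B3LYP-D3(BJ)/def2-SVP. For the transfer of both hydrogens, with the saddle point and the minima on both sides kept as optimised at B3LYP-D3(BJ)/def2-SVP, the barrier in electronic energy above the separated molecules in the gas phase comes to 0.1 kcal/mol at B3LYP-D3(BJ)/def2-SVP, 2.9 kcal/mol at M06-2X/6-311+G(d,p) and 4.9 kcal/mol at ωB97X-D/def2-TZVP.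

The energy balance of the step is taken in the same order of levels. The geometry's own level yields a reaction energy in electronic energy between the separate, relaxed molecules of the two sides at B3LYP-D3(BJ)/def2-SVP in the gas phase that comes to -17.8 kcal/mol. The next single point has a reaction energy in electronic energy between the separate, relaxed molecules of the two sides at M06-2X/6-311+G(d,p)//B3LYP-D3(BJ)/def2-SVP in the gas phase that comes to -22.0 kcal/mol. The remaining one has a reaction energy in electronic energy between the separate, relaxed molecules of the two sides at ωB97X-D/def2-TZVP//B3LYP-D3(BJ)/def2-SVP in the gas phase that comes to -19.0 kcal/mol.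

What is left is the difference of each barrier from that of the level of the geometry. For this saddle point, in electronic energy in the gas phase, the change from B3LYP-D3(BJ)/def2-SVP to M06-2X/6-311+G(d,p)//B3LYP-D3(BJ)/def2-SVP raises the barrier, counted from the separated molecules, by 2.7 kcal/mol. Likewise, in electronic energy in the gas phase, the change from B3LYP-D3(BJ)/def2-SVP to ωB97X-D/def2-TZVP//B3LYP-D3(BJ)/def2-SVP raises the barrier, counted from the separated molecules, by 4.8 kcal/mol.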